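`CN1CCN(C)[C@H](c2ccc(Nc3nc(-c4cc[cH:4][c:1]([NH:6][C:2](=[O:3])[c:7]5cc6c(s5)CCCC6)c4F)cn(C)c3=O)cc2)C1=O`

Start at the far end, at the piperazinone ring, which holds a carbonyl and a methyl on each nitrogen. Its stereocentre carries a benzene ring, and from there an amine nitrogen leads you to a pyrazinone ring with its own carbonyl and its own methyl on nitrogen. That ring holds another benzene ring, whose fluorine sits beside C1. From C1 you step to N6, which bears H6, and on to C2, the carbonyl carbon with O3, whose other neighbour C7 belongs to a thiophene fused to a carbocycle. What turns here? No bond forms or breaks: this is a turn around the bond from carbon to nitrogen of an N-aryl amide. Keep your eye on C2-N6, with C1 and H6 on N6 and with O3 and C7 on C2. OrbMol v2 (a neural network potential) yielded both energies and geometries.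

The forecast came first, with the structures, the kind of step and a remark on the starting form in hand, and no number. The forecaster read the axis as the partial double bond of a secondary anilide and took the start for the usual trans amide, an especially comfortable form here, with the fluorinated ring lying almost flat against the amide, H6 beside the ortho fluorine, the ring hydrogen on C4 beside O3 and the thiophene conjugated with the carbonyl. Rotation, the forecaster reasoned, would bring the aryl ring onto the thiophene's side, across from O3, and the rings would have to twist away from each other, giving up conjugation and the weak contacts for little in return, while the gas phase penalised the altered dipole. The end was therefore judged to lie above the start. At the saddle the forecaster pictured the nitrogen lone pair leaving the carbonyl and the nitrogen pyramidalising. The aryl ring competing for that pair and the thiophene donating into the carbonyl each weakened the amide resonance, which argued for a barrier below that of a simple alkyl amide, with the lost contacts of the start adding a little back. The axis was pictured stretching toward a single bond between a trigonal carbon and a pyramidal nitrogen.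

Turn now to the calculation. Barriers count from the starting form, in gas-phase electronic energy. It finds a saddle point 12.9 kcal/mol above the start. The path was traced from a single initial conformer. The guess for the barrier, 16.0 kcal/mol, was 3.1 kcal/mol too high. Where does the walk end? The second minimum sits 4.3 kcal/mol above the first. The guess for end minus start, 3.5 kcal/mol, ended up 0.8 kcal/mol too low. You can also read 8.6 kcal/mol for the reverse step. OrbMol v2 approximates ωB97M-V with def2-TZVPD.

What happens at the axis? At the top of the barrier C2-N6 reads 1.45 Å; it is 1.37 Å in the starting form and 1.38 Å in the final form. For the axis at the transition state the forecast was 1.43 Å, 0.02 Å too short. And the atoms around it? In the starting form C1 stands on the side of O3, and in the final form H6 does. The torsion angle O3-C2-N6-H6 is about 170° in the starting form, 70° at the top of the barrier and about 10° in the final form. The dihedral angle O3-C2-N6-C1 passes from about -5° through -62° at the top of the barrier to about -160°. At the top of the barrier C1 and H6 straddle the carbonyl plane and lean toward O3. The angle sum at N6 goes from 360° in the starting form to about 340° at the top of the barrier and to 359° in the final form. Just one of the two paths over the top was followed. The group joined through C1-N6 turns as well. The tilt about C1-N6, counted from flat, goes from about 5° in the starting form to about 35° at the top of the barrier and to about 40° in the final form. C2-C7 turns as well on the way.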